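What could the forecaster see, and what was hidden? It saw the two drawn structures, `CC[N:8]1C[CH2:4]1` and `CC[NH+:8]1C[CH-:4]1`, the list of bonds that change, and the question asked. It saw no energy, no length and no frequency. Everything it said had to come from the drawing.

What does the drawing show? A ring of three atoms holds the nitrogen N8, which carries an ethyl group, and two carbons, one of them C4. The hydrogen H4 sits on C4. In the product it sits on N8, which now bears a formal positive charge, while C4 bears a formal negative one. C4-H4 breaks. N8-H4 forms. C4 and N8 are bonded to each other, so the three reacting atoms make a ring of three at the transition state.

How did the forecast go from there? The forecaster reasoned that the hydrogen would have to bridge C4 and N8 while crossing a single bond. It thought that the overlap in such a three-centre arrangement would be poor. The forecaster argued that nothing beyond the neighbouring positive nitrogen would support the carbanion, and that separating charge without a surrounding medium should be costly. On the barrier it therefore expected a very large value. The forecaster pictured a saddle point that would look like the charge-separated product, and it expected the hydrogen to stand closer to nitrogen than to carbon. The old bond to carbon should by then be stretched, and the new bond to nitrogen was expected to be largely made.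

What has to be known first? Where the hydrogen stands. The start of the path has C4-H4 at 1.10 Å at the reactant end of the path. The calculation gives 1.15 Å for N8-H4 and 1.42 Å for C4-H4 at the transition state. For reference, the far end has N8-H4 at 1.02 Å at the product end of the path. Is this a true saddle point? The calculation finds a single imaginary frequency of 1055i cm-1, and the path runs in one stage.

How far have the two bonds changed? A convention is needed here: by bond order is meant the Wiberg bond order in the IAO basis, by charge the IAO charge, at B3LYP-D3(BJ)/def2-SVP. The calculation gives N8-H4 with a bond order of 0.55 at the transition state and C4-H4 with a bond order of 0.35. As a measure over both, the two forming and breaking bonds have made 63% of their change in bond order on average.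

Where does the charge go? On carbon the calculation gives -0.17 e on C4 at the reactant end of the path and then -0.38 e on C4 at the transition state. On the hydrogen it gives 0.14 e on H4 at the reactant end of the path and then 0.27 e on H4 at the transition state.

How high is the climb? Another convention: barriers are counted from the minimum at the reactant end of the path; unless something else is named they are given in electronic energy, in the gas phase, at ωB97M-V/def2-TZVP//B3LYP-D3(BJ)/def2-SVP. The calculation gives a barrier of 67.5 kcal/mol in electronic energy above the minimum at the reactant end of the path at ωB97M-V/def2-TZVP//B3LYP-D3(BJ)/def2-SVP in the gas phase. The other end of the path lies at a reaction energy of 50.6 kcal/mol in electronic energy between the minima at the two ends of the path at ωB97M-V/def2-TZVP//B3LYP-D3(BJ)/def2-SVP in the gas phase.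

Now the guesses, one at a time. On the energy, the blind forecast of 68.0 kcal/mol for the barrier in electronic energy above the minimum at the reactant end of the path at ωB97M-V/def2-TZVP//B3LYP-D3(BJ)/def2-SVP in the gas phase came out 0.5 kcal/mol too high, which counts as a hit. On the new bond, the blind forecast of 1.28 Å for N8-H4 at the transition state came out 0.13 Å too long, which counts as a hit. On the old bond, the forecast of 1.40 Å for C4-H4 came out 0.02 Å too short, which counts as a hit. On the place of the saddle point along the path, the blind forecast that the transition state would be late holds: the saddle point is late.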